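I start with what the forecaster could see: two structures, the bonds that change, the level, the medium and the question asked. It could see no number of the calculation. No energy, no length, no charge. So I begin with the drawing alone.

The step is `[CH2:5]=[N+:9]=[N-:6].O=[N+]([O-])c1cccc(C[C:3]#[CH:7])c1>>O=[N+]([O-])c1cccc(C[C:3]2=[CH:7][N:6]=[N:9][CH2:5]2)c1`. The step drawn here, read from left to right, is a 1,3-dipolar cycloaddition of a diazo compound to an alkyne. Partner A is `[CH2:5]=[N+:9]=[N-:6]`, which bears C5, N6 and N9, and partner B is `[CH:7]#[C:3]Cc1cccc([N+](=O)[O-])c1`, which bears C3 and C7.

I read off the atoms. C5 is the carbon end of the diazo unit. N6 is its terminal nitrogen, and N9 stands between them. C7 is the alkyne carbon that carries hydrogen. C3 is the other alkyne carbon, and a methylene joins it to the ring that bears the nitro group. Two bonds must form: C5-C3 and N6-C7. C5-N9 drops to a single bond. C3-C7 is drawn triple on the left and double on the right. The product ring holds five atoms: C3, C7, N6, N9 and C5.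

Now I follow the forecaster. The forecaster reasoned that C5 would be the stronger nucleophilic end of the dipole. It reasoned that C5 would normally seek C7. The forecaster judged the drawn pairing of C5 with C3 to be the less favourable one. It judged the group on C3 to be a weak donor. It thought the nitro group too remote to exert more than a marginal pull. The forecaster expected a barrier somewhat higher than for the opposite orientation.

Next came the two distances. The forecaster reasoned that N6 would be the weaker partner in its pairing. So C5-C3 should be the shorter forming bond at the transition state, and N6-C7 should be the longer one.

Last came the position of the transition state. The forecaster expected a strongly exothermic step, since two sigma bonds would form from a pi bond and the dipole. It concluded that the transition state should be early, with both forming bonds still long.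

I turn to the calculation now. Unless something else is named, an energy here is an electronic energy at ωB97M-V/def2-TZVP on geometries from B3LYP-D3(BJ)/def2-SVP in the gas phase and a barrier is counted from the separated molecules.

I fix the two ends of the step. Between them lies a -56.3 kcal/mol reaction energy in electronic energy between the separate, relaxed molecules of the two sides at ωB97M-V/def2-TZVP//B3LYP-D3(BJ)/def2-SVP in the gas phase.

Next, the climb. The calculation opens with a barrier that comes to 13.3 kcal/mol in electronic energy above the separated molecules at B3LYP-D3(BJ)/def2-SVP in the gas phase. It closes on a barrier that comes to 16.7 kcal/mol in electronic energy above the separated molecules at ωB97M-V/def2-TZVP//B3LYP-D3(BJ)/def2-SVP in the gas phase. The blind forecast of 15.0 kcal/mol for the barrier in electronic energy above the separated molecules at ωB97M-V/def2-TZVP//B3LYP-D3(BJ)/def2-SVP in the gas phase proved 1.7 kcal/mol too low, which counts as a hit.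

I move on to the separated partners. Each has two frontier orbitals, so I write down four values. Partner A offers the HOMO of partner A at -6.1 eV at B3LYP-D3(BJ)/def2-SVP and the LUMO of partner A at -1.4 eV at B3LYP-D3(BJ)/def2-SVP. Partner B offers the HOMO of partner B at -7.5 eV at B3LYP-D3(BJ)/def2-SVP and the LUMO of partner B at -2.6 eV at B3LYP-D3(BJ)/def2-SVP. The gap from the HOMO of partner B to the LUMO of partner A at B3LYP-D3(BJ)/def2-SVP, 6.1 eV, is larger than the gap from the HOMO of partner A to the LUMO of partner B at B3LYP-D3(BJ)/def2-SVP, 3.6 eV.

Now the geometry at the top of the climb. At the transition state the reacting atoms form a ring of five atoms. I take one new bond at a time.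

C5-C3 comes up now. The optimised structure has C5-C3 at 2.23 Å at the transition state. The forecast of 2.20 Å for C5-C3 proved 0.03 Å too short, which counts as a hit. The path closes with C5-C3 at 1.49 Å at the product end of the path.

Then N6-C7. The same structure shows N6-C7 at 2.33 Å at the transition state. The forecast of 2.42 Å for N6-C7 proved 0.09 Å too long, which counts as a hit. The ring closes with N6-C7 at 1.43 Å at the product end of the path.

What does it cost the partners to reach that shape? The electronic distortion energy of partner A at B3LYP-D3(BJ)/def2-SVP in the gas phase, 17.1 kcal/mol, is larger than that of partner B, 10.6 kcal/mol. Against that stands an electronic interaction energy of -14.5 kcal/mol between the two distorted partners at the transition state at B3LYP-D3(BJ)/def2-SVP in the gas phase.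

Now the charges and the bond orders. By bond order is meant the Wiberg bond order in the IAO basis, by charge the IAO charge, at B3LYP-D3(BJ)/def2-SVP. I take the partners as wholes. Partner A has given up 0.10 e of charge at the transition state, and partner B has taken up 0.10 e of charge at the transition state. Then I go atom by atom. On the carbon end of partner A I note -0.42 e on C5 at the reactant end of the path and -0.30 e on C5 at the transition state. At the nitrogen end I note -0.15 e on N6 at the reactant end of the path and -0.08 e on N6 at the transition state. On partner B I note -0.03 e on C3 at the reactant end of the path and -0.06 e on C3 at the transition state. Its other alkyne carbon has -0.23 e on C7 at the reactant end of the path and -0.26 e on C7 at the transition state.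

How far have the bonds come? The forming pair shows a bond order of 0.32 for C5-C3 and a bond order of 0.26 for N6-C7. The old bonds stand at a bond order of 1.32 for C5-N9, a bond order of 2.56 for C3-C7 and a bond order of 2.31 for N9-N6. C5-C3 has made 31% of its change in bond order, and N6-C7 has made 24% of its change in bond order. On average the two forming bonds stand at 27% of their change in bond order. Along the path the bonds change in one stage. The blind forecast that the transition state would be early holds: this is an early transition state.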